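Bonds to make and break, in `CC(=O)[C@@H]1[C@@H](Cl)[C@H:9]2[C:2](=O)[O:1][C@@H:5]1[CH:7]=[CH:8]2>>O=[C:2]=[O:1].CC(=O)[C@@H]1[C@@H](Cl)[CH:9]=[CH:8][CH:7]=[CH:5]1`: C9-C2 and C5-O1 break, and no bond forms between atoms that were not already joined. The starting material is a cyclic ester, in which C2, with its carbonyl oxygen, and the ester oxygen O1 form a link from C9 to C5. The carbon ring of the starting material has six atoms. C9 and C5 are members of it, linked on one side by C8 and C7, which share a double bond, and on the other by two saturated carbons. The saturated carbon next to C9 bears chlorine, and the one next to C5 bears an acetyl group. C2 leaves with both its oxygens as carbon dioxide, in which O1-C2 rises to a double bond. The carbon ring comes away as a cyclohexadiene: C9-C8 rises to a double bond, C7-C5 rises to a double bond, and C8-C7 drops to a single bond. Each of C9 and C5 now bears only its hydrogen and its two ring neighbours.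

Of this reaction's class 34 reactions are computed by us and summarised on a card (the numbers of one class's reactions, counted together); each is, as drawn, a retro-Diels-Alder loss of carbon dioxide from the bicyclic adduct of a 2-pyrone and an alkene; these reactions all start from the adduct of 2-pyrone and an (E)-1,2-disubstituted alkene. A barrier counts from the minimum at the reactant end of the path; all energies are electronic, at ωB97M-V/def2-TZVP//B3LYP-D3(BJ)/def2-SVP in the gas phase. The card's barriers: median 39.5 kcal/mol; eight in ten from 38.1 kcal/mol to 40.4 kcal/mol. Tried on its own members, each left out in turn, the median of the others misses the calculated barrier by 0.8 kcal/mol on the mean; 94% of these estimates lie within two kcal/mol. For this reaction the estimate, the median of the other members, is 39.5 kcal/mol. The calculation on this reaction itself puts the barrier at 39.0 kcal/mol. This barrier lies inside the span in which eight of ten of the card's barriers lie. Estimate and calculation lie 0.5 kcal/mol apart, the estimate too high; on the mean the card errs by 0.8 kcal/mol, so this miss is the smaller. At the saddle point, the card has C9-C2 between 1.77 Å and 1.81 Å in eight of ten reactions and estimates 1.79 Å; calculated: 1.78 Å; the card has C5-O1 between 2.15 Å and 2.21 Å in eight of ten reactions and estimates 2.18 Å; calculated: 2.16 Å.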